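Read the groups at the reacting atoms off this reaction: `O=c1o[cH:5][cH:4][cH:1][cH:2]1.c1csc([C:7]#[CH:3])c1>>O=C1O[C@@H:5]2[CH:4]=[CH:1][C@H:2]1[C:7](c1cccs1)=[CH:3]2`. The step drawn here, read from left to right, is a Diels-Alder reaction of a 2-pyrone with an alkyne. What sits on the pyrone carbons that react? You find C2 bonded to the carbonyl carbon of the ring, and C5 bonded to the ring oxygen; each of the two carries a hydrogen, and C1 and C4 lie between them. And what sits on the alkyne? C7 carries the thiophene ring, joined through the ring carbon next to sulfur, while C3 carries a hydrogen. Which bonds change? Two bonds form, C2-C7 and C5-C3. C1-C4 rises to a double bond. C2-C1 drops to a single bond, and so does C4-C5. C7-C3 drops from a triple to a double bond. What do you have in the product? C2 and C5 are bridgeheads, linked by three bridges of two atoms each: C1 and C4, C7 and C3, and the carbonyl carbon with the ring oxygen. Every structure stays as optimised in the gas phase; a solvent model changes the energy alone; the zero of every barrier is the separated molecules; barriers are told in electronic energy, at B3LYP-D3(BJ)/def2-SVP. The barrier of this step is 17.3 kcal/mol in the gas phase, 17.7 kcal/mol in a conductor-like polarizable continuum model of toluene: a change of +0.4 kcal/mol. Among the steps counted for the class, 389 in all, the median shift of the barrier is +0.7 kcal/mol; eight of ten lie between +0.3 kcal/mol and +1.2 kcal/mol; this step, itself counted, lies within that span. As for a further step of this class, the class's rule gives that step's barrier in the conductor-like model of toluene as the one in the gas phase plus 0.7 kcal/mol, the margin being 0.5 kcal/mol (so far does the span reach from its median); the margin is on the shift alone, not on how true the continuum model is; with 0.5 kcal/mol of margin on 0.7 kcal/mol, eight cases of ten share the sign of the shift, while its size runs from +0.3 kcal/mol to +1.2 kcal/mol. Carried out on this step, the rule gives 17.3 kcal/mol plus 0.7 kcal/mol, that is 18.0 kcal/mol; the barrier computed in the conductor-like model of toluene is 17.7 kcal/mol, so that 0.3 kcal/mol lies between the two, inside the margin; had nothing been added, 0.4 kcal/mol would lie between the two. B3LYP-D3(BJ)/def2-SVP puts this step's gas-phase barrier too low: on the same geometries ωB97M-V/def2-TZVP gives 25.3 kcal/mol.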